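`C[C:8](=[O:9])[C@@H:2](c1ccncc1)[SiH3:5]>>C/[C:8]([O:9][SiH3:5])=[CH:2]\c1ccncc1`

`C[C:8](=[O:9])[C@@H:2](C1CC1)[SiH3:5]>>C/[C:8]([O:9][SiH3:5])=[CH:2]\C1CC1`

Read from left to right, both reactions drawn here are of one class: each is a 1,3-shift of a silyl group from carbon to oxygen.

In the 4-pyridyl member and the cyclopropyl member alike, the reactant is a ketone: C8 carries a methyl group and the carbonyl oxygen O9, and its neighbour C2 bears one hydrogen, a silyl group through Si5, and one remaining substituent. The same bonds change in both reactions. A new bond forms between Si5 and O9, and Si5-C2 breaks, so the silyl group ends up on oxygen. In the drawn products, C2-C8 rises to a double bond and C8-O9 drops to a single bond. The drawings give the two ends of each reaction and nothing of the path between them.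

The one group that is changed is the remaining substituent on C2: a 4-pyridyl group in the 4-pyridyl member, a cyclopropyl group in the cyclopropyl member. It therefore sits directly on a reacting atom, the carbon that loses its bond to silicon. The 4-pyridyl group is a six-membered ring with its nitrogen opposite the point of attachment; the cyclopropyl group is a three-membered ring of carbon atoms. Each product is a silyl enol ether, in which C2 retains its hydrogen and the changed group, and O9 carries the silyl group.

Each structure is optimised at B3LYP-D3(BJ)/def2-SVP, and the harmonic frequencies are computed on it at the same level; two barriers that lie 1.0 kcal/mol or less apart count as too close to call; all barriers here come from one level, B3LYP-D3(BJ)/def2-SVP, in the gas phase; the zero of both barriers is the reactant at its lowest located minimum; to get the zero-point-corrected energy, the harmonic vibrations' zero-point energy is added to the electronic energy.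

The 4-pyridyl member comes to a barrier of 26.4 kcal/mol in electronic energy, the cyclopropyl member to one of 29.4 kcal/mol: the 4-pyridyl member has the lower one, by 3.0 kcal/mol.

In the zero-point-corrected energy the barrier is 26.0 kcal/mol for the 4-pyridyl member and 28.7 kcal/mol for the cyclopropyl member: the two lie 2.7 kcal/mol apart, and the 4-pyridyl member has the lower barrier.

Between electronic energy and the zero-point-corrected energy the two barriers move by -0.4 kcal/mol (the 4-pyridyl member) and -0.7 kcal/mol (the cyclopropyl member): the gap (the cyclopropyl member's barrier less the 4-pyridyl member's) goes from +3.0 kcal/mol to +2.7 kcal/mol and so moves by 0.3 kcal/mol.

Across 196 counted pairs of 185 reactions in this class, a single barrier moves by a median of 0.9 kcal/mol, the gap of a pair by a median of 0.2 kcal/mol, signs left aside; eight of ten gaps keep within 0.3 kcal/mol; among the 127 pairs with a called gap in electronic energy the order is the same in the zero-point-corrected energy for 122, the other way round for none and too close to call for 5; this pair is one of those counted.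

Turning to a further pair of the class, the gap in the zero-point-corrected energy is usually found within 0.3 kcal/mol of the gap in electronic energy; against a gap's 0.2 kcal/mol, a barrier's own median move is 0.9 kcal/mol: twice as much or more; these numbers leave aside how near the harmonic treatment comes to the truth.

This pair's own move of the gap, 0.3 kcal/mol, lies within the 0.3 kcal/mol of eight in ten; and the order stands: the lower barrier is the 4-pyridyl member's in electronic energy and in the zero-point-corrected energy.

How often such an estimate holds was counted on some computed cases of the class; for further cases it may hold less often.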